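`COc1ccc(/[C:7](C)=[S+:9]/[O-:2])cc1.FC(F)(F)[C:3]#[CH:8]>>COc1ccc([C@:7]2(C)[S:9][O:2][C:3](C(F)(F)F)=[CH:8]2)cc1`

`C/[C:7](C1CCCC1)=[S+:9]\[O-:2].FC(F)(F)[C:3]#[CH:8]>>C[C@:7]1(C2CCCC2)[S:9][O:2][C:3](C(F)(F)F)=[CH:8]1`

The two reactions shown share their class: either one, taken from left to right as drawn, is a 1,3-dipolar cycloaddition of a sulfine (a thiocarbonyl oxide) to an alkyne.

The single change between the two structures is the group on C7: a 4-methoxyphenyl group in the 4-methoxyphenyl member and a cyclopentyl group in the cyclopentyl member. On the left-hand side of each reaction stand two molecules. One is the sulfine, in which C7 carries a methyl group and the varied group and is joined by a double bond to S9. S9 bears a formal positive charge and is joined to O2, which bears a formal negative charge. The other is the alkyne, in which C3 and C8 share a triple bond, with a trifluoromethyl group on C3 and a hydrogen atom on C8. On the right-hand side stands one uncharged molecule with a five-membered ring of C7, S9, O2, C3 and C8. In both members the right-hand side has two bonds that the left-hand side lacks: C7-C8 and O2-C3 are new bonds. C7-S9 is a single bond on the right-hand side, and C8-C3 is a double bond there. The formal charges on S9 and O2 are gone. The varied group stands directly on C7, an atom whose bonds change. On the left-hand side C7 is the carbon of the double bond to S9; on the right-hand side it is a ring atom bonded to S9 and C8.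

Lower means more negative or less positive, and a lower member is named only where the two differ by more than 1.0 kcal/mol; one definition serves both members: right-hand side less left-hand side, taken between the separate, relaxed molecules of the two sides; the reaction energies compared are electronic ones, for the gas phase; structures are not part of the comparison: reactants and products are those optimised at B3LYP-D3(BJ)/def2-SVP for both levels.

The reaction energies at B3LYP/def2-SVP are -52.8 kcal/mol (the 4-methoxyphenyl member) and -57.7 kcal/mol (the cyclopentyl member); the two differ by 4.9 kcal/mol, with the cyclopentyl member the lower.

The 4-methoxyphenyl member's reaction energy at B3LYP-D3(BJ)/def2-SVP amounts to -60.1 kcal/mol, the cyclopentyl member's to -65.9 kcal/mol; the cyclopentyl member's reaction energy is the lower of the two, by 5.8 kcal/mol.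

The difference, the cyclopentyl member's reaction energy less the 4-methoxyphenyl member's, is what a formal exchange would cost or give: the cyclopentyl member's reaction forwards together with the 4-methoxyphenyl member's backwards.

The shifts from B3LYP/def2-SVP to B3LYP-D3(BJ)/def2-SVP are -7.3 kcal/mol (the 4-methoxyphenyl member) and -8.2 kcal/mol (the cyclopentyl member): the difference goes from -4.9 kcal/mol to -5.8 kcal/mol, a change of 0.9 kcal/mol.

From 461 reactions of this class 566 pairs were formed and counted: the median shift of a reaction energy is 8.4 kcal/mol in size, the median change of a difference 0.7 kcal/mol; eight in ten differences change by 1.3 kcal/mol or less; for the 429 pairs that can be ranked at B3LYP/def2-SVP, the ranking at B3LYP-D3(BJ)/def2-SVP is the same in 390, reversed in 1 and too close to call in 38; that count includes this pair.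

For a pair of the class that was not counted, take the difference as it stands at B3LYP/def2-SVP and use that value at B3LYP-D3(BJ)/def2-SVP: eight pairs out of ten stay within 1.3 kcal/mol; the ranking is kept in 390 of 429 ranked pairs; single reaction energies are shifted at least twice as much, 8.4 kcal/mol against 0.7 kcal/mol in the median; the 1.3 kcal/mol reflects how the differences scatter, not how accurate either level is.

For this pair the rule is off by 0.9 kcal/mol, a miss within the 1.3 kcal/mol that covers eight pairs in ten; at B3LYP/def2-SVP as at B3LYP-D3(BJ)/def2-SVP, the lower reaction energy belongs to the cyclopentyl member.

How often such an estimate holds was counted on some computed cases of the class; for further cases it may hold less often.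

A basis as small as def2-SVP describes oxidised sulfur poorly. On the same geometries the more reliable ωB97M-V/def2-TZVP gives reaction energies of -51.5 kcal/mol for the 4-methoxyphenyl member and -54.9 kcal/mol for the cyclopentyl member.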